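`C/[CH:9]=[CH:4]/[CH:1]=[CH2:2].C/[CH:3]=[CH:6]/[N+](=O)[O-]`

Two bonds have to be made: C2-C6 forms and C9-C3 forms. No bond is broken outright. Reading the drawn structures of `C/[CH:9]=[CH:4]/[CH:1]=[CH2:2]` and `C/[CH:3]=[CH:6]/[N+](=O)[O-]` against `C[C@@H:9]1[CH:4]=[CH:1][CH2:2][C@H:6]([N+](=O)[O-])[C@H:3]1C`, C2-C1 drops to a single bond, C4-C9 drops to a single bond, C6-C3 drops to a single bond, and C1-C4 rises to a double bond. C6 carries the nitro group; C3 and C9 each carry a methyl group. The product as drawn is a six-membered ring.

What has to be known about the saddle point? Its shape, to begin with: in the optimised structure the reacting atoms form a ring of six atoms, and the approach is endo. The geometries of the saddle point and of the minima on both sides were found at B3LYP-D3(BJ)/def2-SVP; every other level named below is a single point on those geometries.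

How high is the barrier, and how far does the answer depend on the level that is asked? Before any energy the convention must be fixed: barriers are counted from the separated molecules; unless something else is named they are given in electronic energy, in the gas phase, at B3LYP-D3(BJ)/def2-SVP.

What does a change of level alone do to this number? Keeping the basis set of the geometry's own level, set against B3LYP-D3(BJ)/def2-SVP, PBE0-D3(BJ)/def2-SVP//B3LYP-D3(BJ)/def2-SVP lowers the barrier, counted from the separated molecules, by 1.7 kcal/mol, both in electronic energy in the gas phase. With the other basis set under the same name, set against B3LYP-D3(BJ)/def2-SVP, PBE0-D3(BJ)/def2-TZVP//B3LYP-D3(BJ)/def2-SVP raises the barrier, counted from the separated molecules, by 1.8 kcal/mol, both in electronic energy in the gas phase. For the next level in the row, set against B3LYP-D3(BJ)/def2-SVP, M06-2X/def2-TZVP//B3LYP-D3(BJ)/def2-SVP raises the barrier, counted from the separated molecules, by 5.3 kcal/mol, both in electronic energy in the gas phase. For the one that remains, set against B3LYP-D3(BJ)/def2-SVP, ωB97X-D/def2-TZVP//B3LYP-D3(BJ)/def2-SVP raises the barrier, counted from the separated molecules, by 8.2 kcal/mol, both in electronic energy in the gas phase.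

Which barrier, then, belongs to which name? Starting with the geometry's own level, the calculation finds a barrier in electronic energy above the separated molecules at B3LYP-D3(BJ)/def2-SVP in the gas phase that comes to 11.7 kcal/mol. Next in the same order stands a barrier in electronic energy above the separated molecules at PBE0-D3(BJ)/def2-SVP//B3LYP-D3(BJ)/def2-SVP in the gas phase that comes to 10.1 kcal/mol. The same saddle point then has a barrier in electronic energy above the separated molecules at PBE0-D3(BJ)/def2-TZVP//B3LYP-D3(BJ)/def2-SVP in the gas phase that comes to 13.5 kcal/mol. Computed on the same geometries is a barrier in electronic energy above the separated molecules at M06-2X/def2-TZVP//B3LYP-D3(BJ)/def2-SVP in the gas phase that comes to 17.0 kcal/mol. The row closes with a barrier in electronic energy above the separated molecules at ωB97X-D/def2-TZVP//B3LYP-D3(BJ)/def2-SVP in the gas phase that comes to 19.9 kcal/mol.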